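The bonds to be made and broken in `COC[S@:1](C)=O.FC(F)(F)[C:5](=[O:6])[O:8][OH:7]>>COC[S:1](C)(=O)=[O:7].FC(F)(F)[C:5]([OH:6])=[O:8]` are S1-O7 and H7-O6, which form, and O7-H7 and O7-O8, which break. As drawn, from left to right, this step is an oxidation of a sulfoxide to a sulfone by a peracid. The barrier is computed for the neutral sulfoxide and the neutral peracid in the gas phase, so it gives no rate, and this step alone does not show how a sulfoxide compares with its sulfide. Of the two molecules, partner A is `COC[S@:1](C)=O`, which bears S1, and partner B is `[O:6]=[C:5]([O:8][OH:7])C(F)(F)F`, which bears H7, C5, O6, O7 and O8. The sulfur S1 carries a methyl group, a methoxymethyl group and one oxygen. In partner B the peroxide link O7-O8 joins O7, which holds H7, to O8, and O8 is bonded to C5, which bears the trifluoromethyl group and the carbonyl oxygen O6. In the drawn product C5-O6 drops to a single bond and O8-C5 rises to a double bond. Does the oxygen transfer to sulfur run in one sequence with the hydrogen shift, and how far has each bond come at the saddle point?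

The saddle point shows 2.26 Å for S1-O7 and 1.84 Å for H7-O6 and 0.99 Å for O7-H7 and 1.72 Å for O7-O8 at the transition state. The path starts from O7-O8 at 1.43 Å at the reactant end of the path and O7-H7 at 0.99 Å. Bond orders measure how far each change has gone, and here bond orders are Wiberg bond orders in the IAO basis and charges are IAO charges, at B3LYP-D3(BJ)/def2-SVP. Which bond has travelled furthest at this point? O7-O8 has made 39% of its change in bond order at the transition state, while S1-O7 has made 22% of its change in bond order. On the side of the hydrogen, H7-O6 has made 7% of its change in bond order, and O7-H7 has made -3% of its change in bond order. As for the sequence, along the path O7-O8 changes before S1-O7, and along the path S1-O7 changes before O7-H7. The hydrogen shift forms a pair of its own: along the path H7-O6 and O7-H7 change together. Around C5 the saddle point has a bond order of 1.28 for O8-C5 at the transition state and a bond order of 1.67 for C5-O6. Where does this point lie between the two ends? The four forming and breaking bonds have made 16% of their change in bond order on average, and this is an early transition state. Over the whole step, the path runs in one stage.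

Which partner gives up electrons on the way to the saddle point? Partner A has given up 0.35 e of charge at the transition state, and partner B has taken up 0.35 e of charge at the transition state. The sulfur starts with a charge of 1.02 e on S1 at the reactant end of the path and reaches a charge of 1.17 e on S1 at the transition state.

For the energies that come next, the setting, unless another is named: electronic energy, ωB97M-V/def2-TZVP//B3LYP-D3(BJ)/def2-SVP, the gas phase, with a barrier measured from the complex of the two partners. What does it cost to bend each partner into shape? The electronic distortion energy of partner B at B3LYP-D3(BJ)/def2-SVP in the gas phase, 16.1 kcal/mol, is larger than that of partner A, 1.4 kcal/mol. Against this cost stands an electronic interaction energy of -18.5 kcal/mol between the two distorted partners at the transition state at B3LYP-D3(BJ)/def2-SVP in the gas phase. How high is the step? The calculation gives a barrier that comes to 15.8 kcal/mol above the complex of the two partners, in electronic energy at ωB97M-V/def2-TZVP//B3LYP-D3(BJ)/def2-SVP in the gas phase. Where does the step end? The path closes with a reaction energy of -82.7 kcal/mol between the minima at the two ends of the path, in electronic energy at ωB97M-V/def2-TZVP//B3LYP-D3(BJ)/def2-SVP in the gas phase.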